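Notes to self on the fragmentation of `C[CH2:6][C@H:1](C)[C:3](C)=O` into `C/[CH:6]=[CH:1]\C` and `C[CH:3]=O`. On first seeing the structures, the forecaster pictured a tight ring of C6, C1, C3 and H6, with the hydrogen handed directly from one carbon to another. The forecaster reasoned that the migrating hydrogen would have to bridge two carbons separated by a third, with poor overlap. It thought that the carbonyl oxygen would stay a spectator and offer no lone pair to help. The forecaster judged that the methyl groups would do nothing for the cost of the four-centre array. From that, one would expect a very high barrier, above what six-centre hydrogen shifts ask for. The forecaster also argued that C1-C3 would have to be almost severed before the hydrogen could reach C3. It therefore expected a late transition state, with C1-C3 stretched well past a single bond, and it expected the new bond from C3 to the hydrogen to be already developed there.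

For my own bookkeeping, here is what the drawing says. The labelled reaction is `C[C:3](=O)[C@@H:1](C)[CH2:6]C>>C/[CH:6]=[CH:1]\C.C[CH:3]=O`. C3 is the carbonyl carbon, and it carries a methyl group and the oxygen. C1 is the neighbouring carbon with its own methyl group. C6 is the next carbon along the chain, and it bears H6. C3-H6 forms, C6-H6 breaks, C1-C3 breaks, and C1-C6 rises to a double bond. The reacting atoms form a ring of four atoms at the transition state.

Now the calculation, geometry to start with. The carbon-carbon bond that has to go starts from a C1-C3 distance of 1.54 Å at the reactant end of the path. The optimised saddle point has a C1-C3 distance of 1.81 Å at the transition state. On this stretch, the forecast of 2.15 Å for C1-C3 came out 0.34 Å too long.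

Next, the hydrogen. It sets out from a C6-H6 distance of 1.10 Å at the reactant end of the path. At the saddle point the computed structure shows a C6-H6 distance of 1.64 Å at the transition state and a C3-H6 distance of 1.26 Å. The forecast of 1.45 Å for C3-H6 came out 0.19 Å too long. For reference, the finished aldehyde has a C3-H6 distance of 1.12 Å at the product end of the path.

The motion through the saddle point is described by a single imaginary frequency of 1148i cm-1. Within that mode, of the stretching of the three forming and breaking bonds in the imaginary mode, C6-H6 makes up 65%, and of the stretching of the three forming and breaking bonds in the imaginary mode, C1-C3 makes up 9%.

Then the question of how high the saddle point lies. The convention for these notes: unless something else is named, an energy here is an electronic energy at B3LYP-D3(BJ)/def2-SVP in the gas phase, and a barrier is counted from the minimum at the reactant end of the path. The step has a 24.3 kcal/mol reaction energy in electronic energy between the minima at the two ends of the path at B3LYP-D3(BJ)/def2-SVP in the gas phase. The climb is a barrier in electronic energy above the minimum at the reactant end of the path at B3LYP-D3(BJ)/def2-SVP in the gas phase that comes to 79.4 kcal/mol. As for the height, the blind forecast of 75.0 kcal/mol for the barrier in electronic energy above the minimum at the reactant end of the path at B3LYP-D3(BJ)/def2-SVP in the gas phase came out 4.4 kcal/mol too low.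

What remains is where the saddle point sits along the bond changes. A note on definitions: the charges are IAO charges and the bond orders are of Wiberg's kind, in the IAO basis. For the hydrogen's old bond, C6-H6 has covered 75% of the way to its product bond order at the transition state. For its new bond, C3-H6 has covered 66% of the way to its product bond order. For the carbon-carbon bond, C1-C3 has covered 39% of the way to its product bond order. The bond between the two future alkene carbons shows a C1-C6 bond order of 1.20. Averaging is done by the calculation itself: the three forming and breaking bonds have made 60% of their change in bond order on average. It also reports a synchronicity of 0.82 at the transition state, and the path has a single stage. Regarding the place of the transition state, the blind forecast that the transition state would be late does not hold: the saddle point is central.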